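How high is the barrier for `Fc1ccccc1[C:2]1=[C:9](C(F)(F)F)[CH2:6][C:4](=[O:8])[CH2:1]1>>[O+:8]#[C-:4].Fc1ccccc1[C:2](=[CH2:1])[C:9](C(F)(F)F)=[CH2:6]`, and what does its transition state look like?

Start with what a forecaster could see before any calculation: the two structures and the bonds that change, with no computed number of any kind. So let us read the drawing patiently, as that forecaster had to. The reactant has a five-membered ring. Going round it, one meets C1, C2, C9, C6 and C4. C4 carries the carbonyl oxygen O8, and its two ring neighbours are the methylene carbons C1 and C6. C2 and C9 share the ring double bond. C2 bears the fluorophenyl group and C9 bears the trifluoromethyl group. On the right of the arrow, C4 and O8 stand alone as carbon monoxide, so C1-C4 and C6-C4 both break. In the chain of four carbons left behind, C1-C2 rises to a double bond, C9-C6 rises to a double bond, and C2-C9 drops to a single bond.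

As drawn, from left to right, this step is a cheletropic loss of carbon monoxide from a cyclic ketone to a diene.

What could be reasoned from that drawing alone? The forecaster reasoned that two carbon-carbon single bonds had to be stretched past their normal length before the diene conjugation and the triple bond of carbon monoxide were formed. The forecaster judged that groups on the alkene carbons should have a modest effect on the barrier. It thought that aryl conjugation in the product diene should lower the barrier only somewhat, since part of that conjugation would already exist in the reactant. The forecaster argued that the fluorophenyl group on C2 should help the C1-C2 end by conjugation, and that the trifluoromethyl group on C9 should offer no such help. With that help on one side, C1-C4 was expected to be the longer of the two breaking bonds at the transition state. The forecaster guessed one height for the barrier and one length for each breaking bond, and it pictured a central transition state.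

Now we can turn to the calculation, beginning with the breaking bonds. The optimised reactant has a C1-C4 distance of 1.53 Å at the reactant end of the path and a C6-C4 distance of 1.53 Å. On the aryl side, the saddle point shows a C1-C4 distance of 2.13 Å at the transition state. The forecast of 2.22 Å for C1-C4 is 0.09 Å longer than the calculated value and counts as a hit. On the trifluoromethyl side, the same structure shows a C6-C4 distance of 2.14 Å. The forecast of 2.12 Å for C6-C4 is 0.02 Å shorter than the calculated value and counts as a hit.

With the geometry in hand, the next question is the energy. For that, barriers are counted from the minimum at the reactant end of the path; unless something else is named they are given in electronic energy, in the gas phase, at ωB97M-V/def2-TZVP//B3LYP-D3(BJ)/def2-SVP. The step as a whole comes out at a reaction energy of 26.2 kcal/mol in electronic energy between the minima at the two ends of the path at ωB97M-V/def2-TZVP//B3LYP-D3(BJ)/def2-SVP in the gas phase. For the climb itself, the calculation arrives at a barrier of 56.7 kcal/mol in electronic energy above the minimum at the reactant end of the path at ωB97M-V/def2-TZVP//B3LYP-D3(BJ)/def2-SVP in the gas phase. The blind forecast of 45.0 kcal/mol for the barrier in electronic energy above the minimum at the reactant end of the path at ωB97M-V/def2-TZVP//B3LYP-D3(BJ)/def2-SVP in the gas phase lies 11.7 kcal/mol under the calculated value.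

That leaves the look of the transition state, and here we need the electrons as well as the distances. As a matter of definition, the charges are IAO charges and the bond orders are of Wiberg's kind, in the IAO basis, at B3LYP-D3(BJ)/def2-SVP. The two breaking bonds stand at a C1-C4 bond order of 0.40 at the transition state and a C6-C4 bond order of 0.39. Along the carbon chain, the same structure has a C1-C2 bond order of 1.41, a C9-C6 bond order of 1.42 and a C2-C9 bond order of 1.34. The departing carbonyl group shows a C4-O8 bond order of 2.29. The carbonyl carbon itself carries 0.39 e on C4 at the reactant end of the path and 0.22 e on C4 at the transition state.

Last comes the progress along the path. The path has a single stage. Along the path C6-C4 and C1-C4 change together. The two breaking bonds have made 59% of their change in bond order on average at the transition state, with a synchronicity of 1.00 at the transition state. The blind forecast that the transition state would be central holds: the saddle point is central.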